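The forecaster could see the structures, the bonds that change, the level of theory and the medium. It could see no number of the calculation. The reaction as drawn is `c12c(OCCCOc3c(F)c(c(F)cc3)C(N)=O)[c:1]([Cl:7])cc(Cl)c1cccn2.C[S-:8]>>c1c2c(c[c:1](c(c2ncc1)OCCCOc1c(c(C(N)=O)c(F)cc1)F)[S:8]C)Cl.[Cl-:7]`.

The drawing shows an attack by an anionic nucleophile at an aromatic carbon that carries a halogen.

In the substrate, a three-carbon chain with an oxygen at each end links a dichloroquinoline to a difluorobenzamide ring. C1 bears Cl7 and stands beside the ring carbon that carries one of the chain's oxygens. The sulfur S8 of the methanethiolate forms a bond to C1, and C1-Cl7 breaks, which releases chloride.

From the structures one would expect attack at C1 to place negative charge on the positions ortho and para to it. The forecaster reasoned that this charge could reach the ring nitrogen from the ring-fusion para position. The forecaster judged that the quinoline would give real activation, though short of a nitro-type acceptor. The second chlorine should add inductive help, while the neighbouring alkoxy oxygen should work against the attack. The forecaster reasoned that thiolate would be a fairly stabilised nucleophile and chloride a decent leaving group. It expected no addition intermediate. It pictured a single transition state with sulfur and chlorine both partly bonded to a puckered C1. The forecaster assumed that contacts with the substrate would stabilise the anion before attack, and it reasoned that losing them would add to the barrier. The forecaster expected the carbon-chlorine bond to be clearly stretched at the transition state, and the forming carbon-sulfur bond should remain somewhat longer than in the product.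

Barriers count from the two partners' complex, as gas-phase electronic energy, unless said otherwise. The energies and coordinates were computed with OrbMol v2 (a neural network potential).

The climb to the saddle point comes out as a 16.3 kcal/mol barrier. The blind guess of 22.0 kcal/mol for the barrier lay 5.7 kcal/mol too high. For the step as a whole, the calculation yields a -32.8 kcal/mol reaction energy, from start to end of the path, with the products still together as one complex. The path started from one initial conformer.

Now the bond to sulfur. The product structure has C1-S8 of length 1.75 Å at the product end, and the saddle point has C1-S8 at 2.32 Å at the transition state. The guess of 2.15 Å for C1-S8 was 0.17 Å too short.

Wiberg bond orders and charges were taken from GFN2-xTB. The same sulfur contact carries a bond order of 0.41 for C1-S8 in the transition structure. Between the two partners, the methanethiolate has given up charge at the transition state, and the substrate has taken up charge at the transition state.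

The bond to chlorine remains. At the saddle point it shows a bond order of 0.91 for C1-Cl7 in the transition structure. The reactant structure has a C1-Cl7 length of 1.74 Å at the reactant end, and the saddle point has C1-Cl7 of length 1.80 Å at the saddle. The guess of 2.10 Å for C1-Cl7 ended up 0.30 Å too long. The potential imitates ωB97M-V with def2-TZVPD. To agree with DFT on like steps, the energy of the saddle point was lowered by three tenths of a kcal/mol.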